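How high is the barrier here, and where does the step land? As drawn: `C(Oc1[c:7]cc(cc1Cn1c2c(nc1O)cc(Cl)cc2)Cl)[CH:6]=[CH2:9]>>c1(cc2c(cc1)n(Cc1cc(c[c:7]3c1OC[C@@H:6]3[CH2:9])Cl)c(n2)O)Cl`. In kind, the step is a closure of a five-membered ring by an aryl radical on an allyl group.

Reading the structures: C7 is the aryl ring carbon with the radical centre, and it carries no hydrogen. Its ring neighbour bears the oxygen of the allyl group. That oxygen links through a methylene to C6, and C6 is double-bonded to the terminal C9. The aryl ring also carries a chlorine and, through a methylene, a ring nitrogen of the chlorinated bicyclic unit, which has a hydroxyl group of its own.

The one new bond drawn is C6-C7, closing a ring of C7, its oxygen-bearing neighbour, the oxygen, the methylene and C6. C9-C6 becomes a single bond, and C9 is left as a terminal methylene radical on C6.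

So, two questions on geometry. How far apart are C6 and C7 at the saddle point? And how does C9-C6 look in that same picture? The computed structure has C6-C7 at 2.33 Å in the transition structure and C9-C6 at 1.34 Å at the saddle. For the double bond, compare C9-C6 at 1.32 Å at the path's reactant end. The closed ring has C9-C6 of length 1.48 Å at the end of the path and C6-C7 at 1.52 Å at the path's product end.

Now the energies. Here, barriers start from the minimum at the start of the path, as gas-phase electronic energy. The energies and structures stem from OrbMol v2 (a neural network potential). The ring closure faces a 1.8 kcal/mol barrier. And the landing? The calculation arrives at a reaction energy that comes to -34.8 kcal/mol from one end of the path to the other. The path was followed from a single starting conformer. The potential stands in for ωB97M-V/def2-TZVPD.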